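How far can the median of a class stand in for one of its members? Let us take a single case and walk through it, you and I, starting from the drawings.

The reactant is `C[O:9][CH2:2][CH:5](N)[N:6](C)N` and the product is `C[O:9][CH:5](N)[CH2:2][N:6](C)N`. Written as one line, the reaction is `C[O:9][CH2:2][CH:5](N)[N:6](C)N>>C[O:9][CH:5](N)[CH2:2][N:6](C)N`. Look at the two neighbouring carbons, C2 and C5. They are bonded to one another in both drawings. In the reactant the methoxy oxygen O9 sits on C2, and the nitrogen N6 sits on C5. C5 also carries an amino group, and N6 carries a methyl group and an amino group of its own. In the product O9 and N6 have traded places. What has to happen for that? C2-O9 breaks and C5-N6 breaks, while C2-N6 forms and C5-O9 forms. The reacting atoms C2, C5, N6 and O9 form a ring of four atoms at the transition state. The atoms outside that ring keep their bonds as drawn. What does that ring look like at the saddle point? The optimised structure has lengths of 1.80 Å for C2-N6 and 2.34 Å for C5-O9 and 1.96 Å for C2-O9 and 1.97 Å for C5-N6 at the transition state. Which of the two bonds to O9 is the longer one there? In that geometry C5-O9 at the transition state, 2.34 Å, is longer than C2-O9, 1.96 Å.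

Now you need a scale for the cost. Here is the convention: energies are given in electronic energy at ωB97M-V/def2-TZVP//B3LYP-D3(BJ)/def2-SVP in the gas phase, unless something else is named, and a barrier is counted from the minimum at the reactant end of the path. How high is the climb for this swap? The saddle point found for this reaction lies at a barrier of 81.3 kcal/mol in electronic energy above the minimum at the reactant end of the path at ωB97M-V/def2-TZVP//B3LYP-D3(BJ)/def2-SVP in the gas phase. And what separates the two ends? The calculation gives a reaction energy of 0.0 kcal/mol in electronic energy between the minima at the two ends of the path at ωB97M-V/def2-TZVP//B3LYP-D3(BJ)/def2-SVP in the gas phase.

Next we step back from the case to its relatives. What do the members share?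

The members of the class share this much: C2-N6 and C5-O9 form, and C2-O9 and C5-N6 break, from one reactant molecule, in the RGD1 data set, computed anew at B3LYP-D3(BJ)/def2-SVP. Nothing else is shared by rule. The numbers of the class are counted over the 52 reactions of this class from the RGD1 data set that we have computed anew, each with a path of our own that joins its two ends.

Where does the middle of that set lie? The anchor is a median barrier of the class of 80.5 kcal/mol in electronic energy above the minimum at the reactant end of the path. Beside it stands a median reaction energy of the class of 0.1 kcal/mol in electronic energy.

What does the card say for our molecule when our molecule is taken out of the count? In that test the class card's estimate of 80.3 kcal/mol for the barrier in electronic energy above the minimum at the reactant end of the path at ωB97M-V/def2-TZVP//B3LYP-D3(BJ)/def2-SVP in the gas phase, made without this reaction, came out 1.0 kcal/mol too low. How good is such a number across the set? The same test yields a mean absolute error of 4.8 kcal/mol for the card's own estimate of the barrier in electronic energy (the median of the other members), each member left out in turn, and for 31% of the members the left-out estimate lies within two kcal/mol of the calculated barrier.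

The lengths come last. For the two breaking bonds, the set has a median C5-N6 length of 1.68 Å at the transition states of the class and a 10th-percentile C2-O9 length of 1.88 Å. Take the forming bonds of our case next. For the nitrogen's new bond, the class card's estimate of 1.69 Å for C2-N6 at the transition state, made without this reaction, came out 0.11 Å too short, against a C2-N6 distance of 1.80 Å at the transition state. For the oxygen's new bond, the class card's estimate of 2.27 Å for C5-O9 at the transition state, made without this reaction, came out 0.07 Å too short, and the optimised saddle point has a C5-O9 distance of 2.34 Å at the transition state. Turn to the breaking bonds. For the oxygen's old bond, the class card's estimate of 2.32 Å for C2-O9 at the transition state, made without this reaction, came out 0.36 Å too long, where the computed structure has a C2-O9 distance of 1.96 Å at the transition state. For the nitrogen's old bond, the class card's estimate of 1.68 Å for C5-N6 at the transition state, made without this reaction, came out 0.29 Å too short, beside a C5-N6 distance of 1.97 Å at the transition state.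

To speak of progress you need one further convention: the bond orders are of Wiberg's kind, in the IAO basis, at B3LYP-D3(BJ)/def2-SVP. On that scale C2-O9 and C5-N6 are about equally far along at the transition state, and C2-O9 is further along than C5-O9 at the transition state. Where on the path does the saddle point sit? By the same analysis, this is a central transition state.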